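The step as drawn is `[CH:6]#[N+:5][NH-:3].C[N:8]=[CH2:2]>>C[N:8]1[CH:6]=[N:5][NH:3][CH2:2]1`. N8 carries a methyl group, C2 is a methylene end, and C6 and N3 each hold one hydrogen; N5 stands between C6 and N3 with no group of its own. The drawing puts a formal positive charge on N5 and a formal negative charge on N3. Partner A is `[CH:6]#[N+:5][NH-:3]`, which bears N3, N5 and C6, and partner B is `[CH2:2]=[N:8]C`, which bears C2 and N8. The step drawn here, read from left to right, is a 1,3-dipolar cycloaddition of a nitrile imine to an imine.

Two bonds form, C6-N8 and N3-C2, and they close a ring of five atoms: C2, N3, N5, C6 and N8. The methyl group stays outside this ring. N8-C2 drops to a single bond, and C6-N5, drawn triple in partner A, is drawn double in the product. Several questions stay open from the drawing alone. Do the two new bonds grow at one pace, or does one of them come further along the path? Is there a minimum between their formation? Where between reactant and product does the transition state lie, and how high is it? Which partner has to change shape to reach it?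

By bond order is meant the Wiberg bond order in the IAO basis, by charge the IAO charge. In the optimised transition state the reacting atoms form a ring of five atoms, with C6-N8 at 2.03 Å and N3-C2 at 2.66 Å at the transition state. The finished ring has C6-N8 at 1.39 Å at the product end of the path and N3-C2 at 1.46 Å. The new bonds at the saddle point stand as C6-N8 with a bond order of 0.34 at the transition state and N3-C2 with a bond order of 0.12. Among bonds present in the partners, the same geometry has C6-N5 with a bond order of 2.00, N8-C2 with a bond order of 1.81 and N5-N3 with a bond order of 1.49. How far has each new bond travelled? C6-N8 has made 28% of its change in bond order, and N3-C2 has made 12% of its change in bond order. Along the path N3-C2 lags behind C6-N8, and the path runs in two stages through a single transition state, with no minimum between them. As for the position on the path, the two forming bonds have made 20% of their change in bond order on average at the transition state, and this is an early transition state.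

How high is the climb to this point? Barriers are counted from the complex of the two partners; unless something else is named they are given in electronic energy, in the gas phase, at B3LYP-D3(BJ)/def2-SVP. The calculation gives a 10.0 kcal/mol barrier in electronic energy above the complex of the two partners at B3LYP-D3(BJ)/def2-SVP in the gas phase. Which partner pays for the deformation? Here, the electronic distortion energy of partner B at B3LYP-D3(BJ)/def2-SVP in the gas phase, 0.6 kcal/mol, is smaller than that of partner A, 11.7 kcal/mol. Do the frontier orbitals single out one partner as the electron giver? For this pair, the gap from the HOMO of partner A to the LUMO of partner B at B3LYP-D3(BJ)/def2-SVP, 6.3 eV, and the gap from the HOMO of partner B to the LUMO of partner A at B3LYP-D3(BJ)/def2-SVP, 6.2 eV, are about the same. Where does the step end? The computed profile closes with a reaction energy in electronic energy between the minima at the two ends of the path at B3LYP-D3(BJ)/def2-SVP in the gas phase that comes to -52.4 kcal/mol.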